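`c1ccc([C:5]2=[N:8][C@H:6](c3cccnc3)[CH2:3]2)cc1`

The one bond that has to be broken is C3-C6, and it stands in this reaction: `c1ccc([C:5]2=[N:8][C@H:6](c3cccnc3)[CH2:3]2)cc1>>c1ccc([C:5](/[N:8]=[CH:6]\c2cccnc2)=[CH2:3])cc1`. The step drawn here, read from left to right, is a four-electron ring opening of a 1-azetine.

The reactant is a four-membered ring of three carbons and one nitrogen, with one carbon-nitrogen double bond in the ring. The product is an open chain with two double bonds joined through a single bond, and it holds the same atoms as the reactant. Going round the ring of the reactant, the labels run C5, N8, C6, C3 and back to C5. C5 is the doubly bonded ring carbon: it is tied to N8 by the double bond and to C3 by a single bond, and it bears a phenyl group. N8 carries no substituent and no hydrogen. C6 is a stereocentre, singly bonded to N8 and to C3, and it bears one hydrogen and a pyridine ring, with one ring carbon standing between the point of attachment and the ring nitrogen. C3 is a methylene carbon with two hydrogens, lying between C5 and C6.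

One bond breaks outright: C3-C6 is lost, and the ring opens. C3-C5 rises to a double bond, N8-C6 rises to a double bond, and C5-N8 drops to a single bond. No new connection between atoms arises in this step. The chain of the product runs C3, C5, N8, C6. C3 stands at one end as a methylene group, still with its two hydrogens. C5 keeps its phenyl group and stands next to N8 in the middle of the chain. C6 stands at the other end, keeps its hydrogen and its pyridine ring, and is a stereocentre no longer. The breaking bond therefore joins a carbon bearing two hydrogens to a carbon bearing one hydrogen and the pyridine ring, and the phenyl group sits on the ring carbon next to one end of that bond.

Energies are electronic, at B3LYP-D3(BJ)/def2-SVP in the gas phase, counted from the minimum at the reactant end of the path; how far a bond has come means the share made of its change in Wiberg bond order between the path's two ends. The barrier comes to 35.1 kcal/mol, the reaction energy to -2.8 kcal/mol. At the saddle point C3-C6 measures 2.17 Å (bond order 0.51). At the saddle point the breaking bond has come 48% of its way; its class, 284 steps computed alike, has a median of 46%, with eight of ten from 44% to 50%: this step lies inside that span. Of these steps the half with a reaction energy of -6.2 kcal/mol or under has its saddle points at a median of 45%, the other half at 47%: in this class the bonds have come less far at the saddle points of the more downhill steps; this step is of the less downhill half. Its class beside two others computed alike, in the order of their median reaction energies; each gives that median and the median of how far the bonds have come at the saddle points: 196 steps of the kind a retro-Diels-Alder loss of dinitrogen from the bicyclic adduct of an azine and an alkene: -35.2 kcal/mol, 39%; 614 steps of the kind a hetero-Diels-Alder reaction of a diene with a heterodienophile: -15.4 kcal/mol, 43%; this step's own class, 284 steps: -6.2 kcal/mol, 46%. A next step of this step's class has 4 points to allow for around the class's median: eight of ten or more of its steps keep within that; less far the more downhill that next step is. On the same geometries the more reliable ωB97M-V/def2-TZVP gives this step a barrier of 39.8 kcal/mol and a reaction energy of +2.1 kcal/mol. In electronic energy the step is therefore uphill, not downhill. At ωB97M-V/def2-TZVP the median reaction energy for this step's class would be about -1 kcal/mol in place of -6.2 kcal/mol.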